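`COC(=O)[C:4](C)=[N+:7]=[N-:8].Br[C:9]#[CH:2]`

The carbon C4 of `COC(=O)[C:4](C)=[N+:7]=[N-:8]` carries a methyl group and a methyl ester group, and a double bond links it to N7. N7 bears a formal positive charge, and the terminal N8, doubly bound to N7, bears a formal negative charge. The partner `[CH:2]#[C:9]Br` has two carbons joined by a triple bond: C9 bears a bromine atom and C2 a hydrogen atom. The reaction as drawn is `COC(=O)[C:4](C)=[N+:7]=[N-:8].Br[C:9]#[CH:2]>>COC(=O)[C@:4]1(C)[N:7]=[N:8][C:9](Br)=[CH:2]1`. The step drawn here, read from left to right, is a 1,3-dipolar cycloaddition of a diazo compound to an alkyne.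

Two bonds form, and each joins one molecule to the other. C4-C2 is the new bond at the carbon end of the diazo unit: it links the carbon with the methyl and ester groups to the alkyne carbon with the hydrogen. N8-C9 is the new bond at the nitrogen end: it links the terminal nitrogen to the alkyne carbon with the bromine. C4-N7 drops to a single bond. The triple bond C2-C9 of the alkyne is drawn as a double bond in the product. The link between N7 and N8 is drawn as a double bond on both sides of the arrow. At the saddle point the reacting atoms form a five-membered ring, and the ester carbonyl group is s-trans to the reacting double bond C4-N7. The product `COC(=O)[C@@:4]1(C)[CH:2]=[C:9](Br)[N:8]=[N:7]1` holds a new uncharged ring of five atoms, C4, N7, N8, C9 and C2. In it C4 bears the methyl group, the ester group, N7 and C2, and is a stereocentre as drawn, while C9 keeps the bromine and C2 the hydrogen.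

Geometries from B3LYP-D3(BJ)/def2-SVP; on them electronic energies in the gas phase, barriers from the separated molecules. This step's barrier reads 13.2 kcal/mol at B3LYP-D3(BJ)/def2-SVP and 15.5 kcal/mol at B3LYP-D3(BJ)/def2-TZVP, a move by +2.3 kcal/mol. Of its class 226 steps are computed alike: for them that move has a median of +2.8 kcal/mol, and eight of ten lie between +1.8 kcal/mol and +4.6 kcal/mol: this step lies inside that span. Add the class's median to a barrier at B3LYP-D3(BJ)/def2-SVP: in eight of ten or more of these steps the sum lay within 1.8 kcal/mol of the barrier at B3LYP-D3(BJ)/def2-TZVP; on a next step of the class allow for as much. Tried on this step: 16.0 kcal/mol expected, 15.5 kcal/mol found at B3LYP-D3(BJ)/def2-TZVP: off by 0.5 kcal/mol, inside the allowance.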